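Which way round does this diazo compound add across the alkyne, and how high is each barrier?

Let us begin with what the drawings show, with no energy in view yet. The diazo compound is `CC(=O)[CH:9]=[N+:1]=[N-:6]`. C9 bears one hydrogen and an acetyl group. C9 is joined to N1, which bears the formal plus charge, and the terminal N6 bears the formal minus charge. The alkyne is `COC(=O)C[C:3]#[CH:7]`. Its triple bond joins C3 and C7. C7 bears one hydrogen, whereas C3 bears a methylene group, and that methylene leads on to the ester group. So one reacting end of the alkyne is bare and the other carries a side chain.

Now the fork. C9 and N6 are the two ends that must bond to the alkyne, and there are two ways to pair them with C3 and C7. On the path called substituted carbon at nitrogen, C9 meets C7 and N6 meets C3: `CC(=O)[CH:9]=[N+:1]=[N-:6].COC(=O)C[C:3]#[CH:7]>>COC(=O)C[C:3]1=[CH:7][C@@H:9](C(C)=O)[N:1]=[N:6]1`. On the path called substituted carbon at carbon, C9 meets C3 and N6 meets C7: `CC(=O)[CH:9]=[N+:1]=[N-:6].COC(=O)C[C:3]#[CH:7]>>COC(=O)C[C:3]1=[CH:7][N:6]=[N:1][C@H:9]1C(C)=O`. Two new bonds form on each path, and each product holds a ring of five atoms. In both products C9-N1 is drawn single where it was double, and C3-C7 is drawn double where it was triple.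

Which pairing should one pick from the structures alone? The forecaster reasoned that C9 would carry the larger coefficient in the filled orbital of the diazo compound. The forecaster argued that the ester group would act only weakly across the methylene. C7 should carry the larger coefficient in the empty orbital of the alkyne, and it should also be the more open end. Pairing C9 with C7 would then join the two large coefficients, and it would keep the acetyl group and the ester arm on opposite sides of the forming ring. Pairing C9 with C3 would bring the two side chains close together. The forecaster expected that the substituted carbon at nitrogen path would have the lower barrier.

What follows is electronic energy at ωB97M-V/def2-TZVP on geometries from B3LYP-D3(BJ)/def2-SVP in the gas phase, with each barrier counted from the separated molecules, wherever nothing else is named. The blind forecast that the substituted carbon at nitrogen path would have the lower barrier does not hold: the barrier in electronic energy above the separated molecules at ωB97M-V/def2-TZVP//B3LYP-D3(BJ)/def2-SVP in the gas phase on the substituted carbon at carbon path, 15.9 kcal/mol, and that on the substituted carbon at nitrogen path, 15.4 kcal/mol, are about the same.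

How wide is the gap between the two paths? The barrier in electronic energy above the separated molecules at ωB97M-V/def2-TZVP//B3LYP-D3(BJ)/def2-SVP in the gas phase of the substituted carbon at nitrogen path and that of the substituted carbon at carbon path lie 0.5 kcal/mol apart, which counts as about the same. The substituted carbon at nitrogen path and the substituted carbon at carbon path lie too close to name a winner.

Next we walk each path to its transition state. Charges are IAO charges and bond orders are Wiberg bond orders in the IAO basis, at B3LYP-D3(BJ)/def2-SVP. At the transition state the reacting atoms form a ring of five atoms on both paths. The transition state is early in both paths.

Take the substituted carbon at nitrogen path. Its new bonds are C9-C7 and N6-C3. C9-C7 stands at 32% of its change in bond order at the transition state of the substituted carbon at nitrogen path, and N6-C3 stands at 25% of its change in bond order.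

Now the substituted carbon at carbon path, with C9-C3 and N6-C7 as its new bonds. C9-C3 stands at 29% of its change in bond order at the transition state of the substituted carbon at carbon path, and N6-C7 stands at 28% of its change in bond order. C9-C3 and N6-C7 are about equally far along at the transition state of the substituted carbon at carbon path.

What about the charges? At the two ends of the diazo unit, the two paths are about the same in the charge on C9 and the charge on N6, all at the transition state. The alkyne carbons are worth reading one path at a time. Here the calculation has -0.05 e on C3 at the transition state of the substituted carbon at nitrogen path beside -0.22 e on C7. Beside these stand -0.04 e on C3 at the transition state of the substituted carbon at carbon path and -0.24 e on C7.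

What of the products once the ring has closed? The reaction energy in electronic energy between the separate, relaxed molecules of the two sides at ωB97M-V/def2-TZVP//B3LYP-D3(BJ)/def2-SVP in the gas phase on the substituted carbon at carbon path, -53.1 kcal/mol, and that on the substituted carbon at nitrogen path, -52.2 kcal/mol, are about the same.

The functional that supplied the geometries gives its own pair of barriers, and the barrier in electronic energy above the separated molecules at B3LYP-D3(BJ)/def2-SVP in the gas phase on the substituted carbon at carbon path, 10.8 kcal/mol, and that on the substituted carbon at nitrogen path, 11.2 kcal/mol, are about the same.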